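`C=CC[N:7]=[N+:4]=[N-:1].FC(F)[C:9]#[CH:5]`

We start with what sits on the reacting atoms. The azide `C=CC[N:7]=[N+:4]=[N-:1]` carries an allyl group on N7, and N1 is the free end of its chain. The alkyne partner has a bare hydrogen on C5, and all the variety of the series sits on C9, directly on a reacting atom. In `[CH:5]#[C:9]C(F)F`, C9 is bonded to a carbon bearing two fluorines and a hydrogen, the difluoromethyl group. In `[CH:5]#[C:9]c1ncco1`, C9 is bonded to the oxazol-2-yl group, through the ring carbon that stands between the ring oxygen and the ring nitrogen. Then come `[CH:5]#[C:9]c1ccccc1F` and `[CH:5]#[C:9]c1cccc(F)c1`, which share a six-membered carbon ring on C9. The 2-fluorophenyl group puts its fluorine on the carbon next to the one bonded to C9, and the 3-fluorophenyl group leaves one carbon between those two. We have, then, three members with a ring on C9, two of them fluorophenyl, and one with an open group there.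

Drawn in full, the difluoromethyl member looks like this: `C=CC[N:7]=[N+:4]=[N-:1].FC(F)[C:9]#[CH:5]>>C=CC[n:7]1[n:4][n:1][c:9](C(F)F)[cH:5]1`. Two bonds form, N7-C5 and N1-C9, and they form in the same step. The pair C5 and C9 stays joined, the chain N7, N4, N1 stays joined, and the two ends meet to give the five-membered ring of `C=CC[n:7]1[cH:5][c:9](C(F)F)[n:1][n:4]1`. The group on C9 stands next to N1 in that ring, and the allyl group stands on N7, next to C5.

What should the group on C9 do? The forecaster reasoned that the azide would react most readily with an alkyne whose empty orbital lay low and whose bending came cheap, and that an electron-poor conjugating group would do both. The forecaster expected that the oxazol-2-yl group would pull density from the triple bond both inductively and through conjugation, and that it would give the lowest barrier. The forecaster judged that the difluoromethyl group would lower the empty orbital well, but that it could not conjugate with the triple bond, and that it would come second. The forecaster thought that the fluorophenyl groups would be mild, and that the 3-fluorophenyl member would come third. The forecaster reasoned that the fluorine of the 2-fluorophenyl group would repel the azide as N1 came near C9, and that this member would have the highest barrier.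

We turn to the energies, and what follows is electronic energy at ωB97M-V/def2-TZVP on geometries from B3LYP-D3(BJ)/def2-SVP in the gas phase, with each barrier counted from the separated molecules, wherever nothing else is named. On the ordering of the four, the blind forecast that the barriers would rise in the order the oxazol-2-yl member, the difluoromethyl member, the 3-fluorophenyl member and the 2-fluorophenyl member does not hold: in rising order of the barrier in electronic energy above the separated molecules at ωB97M-V/def2-TZVP//B3LYP-D3(BJ)/def2-SVP in the gas phase: the difluoromethyl member, 16.7 kcal/mol; the oxazol-2-yl member, 18.5 kcal/mol; the 2-fluorophenyl member, 19.6 kcal/mol, and the 3-fluorophenyl member, 20.0 kcal/mol, about the same. Across the series the calculation gives a range of 3.3 kcal/mol between the lowest and the highest value of the barrier in electronic energy above the separated molecules at ωB97M-V/def2-TZVP//B3LYP-D3(BJ)/def2-SVP in the gas phase in the series. Beside it on the board we note a range of 3.1 kcal/mol between the lowest and the highest value of the barrier in electronic energy above the separated molecules at B3LYP-D3(BJ)/def2-SVP in the gas phase in the series.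

How far have the two new bonds come at the saddle point? We take the distances member by member. At the saddle points we draw in 2.16 Å for N7-C5 and 2.22 Å for N1-C9 at the transition state of the difluoromethyl member, then 2.11 Å for N7-C5 and 2.30 Å for N1-C9 at the transition state of the oxazol-2-yl member. Below them we add 2.08 Å for N7-C5 and 2.31 Å for N1-C9 at the transition state of the 2-fluorophenyl member, and then 2.14 Å for N7-C5 and 2.27 Å for N1-C9 at the transition state of the 3-fluorophenyl member.

From distances we go on to bond orders, and by bond order is meant the Wiberg bond order in the IAO basis, at B3LYP-D3(BJ)/def2-SVP. Taking the group with the two fluorines as our example, N7-C5 has covered 22% of the way to its product bond order at the transition state of the difluoromethyl member, and N1-C9 has covered 20% of the way to its product bond order. N7-C5 and N1-C9 are about equally far along at the transition state of the difluoromethyl member. We write the same kind of line for the oxazole ring and for the meta fluorine: N7-C5 and N1-C9 are about equally far along at the transition state of the oxazol-2-yl member, and N7-C5 and N1-C9 are about equally far along at the transition state of the 3-fluorophenyl member. For the 2-fluorophenyl member we put down the two values on their own: N7-C5 has covered 26% of the way to its product bond order at the transition state of the 2-fluorophenyl member, and N1-C9 has covered 19% of the way to its product bond order. The transition state is early in all four members.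

Now we walk to the other end of the path, the product side of the board. In rising order of the reaction energy in electronic energy between the separate, relaxed molecules of the two sides at ωB97M-V/def2-TZVP//B3LYP-D3(BJ)/def2-SVP in the gas phase: the difluoromethyl member, -80.1 kcal/mol; the oxazol-2-yl member, -78.9 kcal/mol; the 2-fluorophenyl member, -77.7 kcal/mol; the 3-fluorophenyl member, -76.1 kcal/mol.

Does the reaction energy go along with the barrier here?

Among the four members, in every pair that differs in both, the lower barrier in electronic energy above the separated molecules at ωB97M-V/def2-TZVP//B3LYP-D3(BJ)/def2-SVP in the gas phase goes with the lower reaction energy between the separate, relaxed molecules of the two sides.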